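Look at the reacting atoms in the step as you find it drawn: `FC(F)[C:2](C(F)F)=[O+:8][O-:1].C[OH:3]>>C[O:3][C:2](C(F)F)(C(F)F)[O:8][OH:1]`. What sits on C2? You find two difluoromethyl groups, along with O8, joined to C2 by a double bond. What sits on O3? A methyl group and H3. The step drawn here, read from left to right, is an addition of the O-H bond of a single water or alcohol molecule across a carbonyl oxide, computed in the gas phase. On the left you have two molecules. One of them, `[O-:1][O+:8]=[C:2](C(F)F)C(F)F`, has C2, O8 and O1 in a chain, with a formal plus charge on O8 and a formal minus charge on O1, the terminal oxygen. The other, `C[OH:3]`, is methanol. On the right you have a single neutral molecule, `C[O:3][C:2]([O:8][OH:1])(C(F)F)C(F)F`, a hydroperoxide in which the methanol oxygen has become a methoxy oxygen. Which bonds are new on that side? C2-O3 forms, joining the methanol oxygen to the carbon that bears both difluoromethyl groups. O1-H3 forms as well, and this gives the terminal oxygen its hydrogen. And what is gone? O3-H3 breaks, and this is the one bond that you lose outright. What happens to the double bond at C2? C2-O8 drops to a single bond. Where are the formal charges on O8 and O1 on the right? You find none there. A single level serves throughout, B3LYP-D3(BJ)/def2-SVP in the gas phase, for geometries and harmonic frequencies too; throughout this class two molecules become one; each reaction energy is the difference between the separate, relaxed molecules of the two sides: what the product side has, less what the reactant side has; each species counts as an ideal gas at 1 atm, 298.15 K. The electronic reaction energy of this step, -57.3 kcal/mol, becomes -41.1 kcal/mol in free energy: the correction amounts to +16.2 kcal/mol. +13.7 kcal/mol is the entropy term by itself: two freely moving molecules have become one, which trades translation and rotation for vibration; the remaining +2.5 kcal/mol of the correction comes from zero-point energy and thermal enthalpy. Over 22,021 computed steps of every class in which two molecules become one (up to 28 non-hydrogen atoms), the median of the corrections is +18.1 kcal/mol and four in five fall between +16.1 kcal/mol and +19.7 kcal/mol; so a step of no known class is estimated by its electronic reaction energy plus 18.1 kcal/mol, with 2.0 kcal/mol as the margin. That margin comes from the classes counted, most of them cycloadditions, and does not hold for every class: many steps that join two molecules add only about 15 kcal/mol. In this class by itself 95 steps are counted: a median correction of +15.4 kcal/mol, with four in five from +13.6 kcal/mol to +16.6 kcal/mol; the step told here stands inside that range. On a further step of the class the estimate of the reaction energy in free energy is its electronic reaction energy plus 15.4 kcal/mol, give or take 1.8 kcal/mol, that range's farthest reach from its median; both margins are on the correction between the two kinds of energy, neither on the level's own error. On this step the coarser rule gives -39.2 kcal/mol against -41.1 kcal/mol computed: 1.9 kcal/mol apart, inside the coarser rule's margin of 2.0 kcal/mol. With the class's median instead, -57.3 kcal/mol plus 15.4 kcal/mol makes -41.9 kcal/mol, 0.8 kcal/mol away from the computed -41.1 kcal/mol, inside the class's margin of 1.8 kcal/mol; of the two the class's rule lands nearer.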